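One bond has to be made in `CCC[C:1]#[N+:5][CH-:7][C:9](OC)=[O:2]>>CCC[c:1]1[n:5][cH:7][c:9](OC)[o:2]1`: C1-O2, which closes the ring, and as drawn no bond has to be broken outright. As drawn, from left to right, this step is a ring closure of a C-acyl nitrile ylide to an oxazole. On the left, C1 carries the propyl chain and is triply bonded to N5, which bears the formal positive charge. The next atom along the chain, C7, bears the formal negative charge and is joined to C9. C9 holds the methoxy group and is doubly bonded to O2. On the right the formal charges are gone, and C1, N5, C7, C9 and O2 form a five-membered ring, with the propyl chain still on C1 and the methoxy group still on C9. The new ring bond joins the two ends of the chain, the carbon C1 and the oxygen O2. Three other bonds are drawn differently on the two sides: the triple bond C1-N5 and the double bond C9-O2 become ring bonds of the oxazole, and the single bond C7-C9 becomes a ring bond as well. What does it cost to bring C1 and O2 into bonding distance? How high is the barrier at the level that located the saddle point, what do other levels give on the same structures, and how far does each stand from that value?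

The saddle point and the minima on both sides were optimised at B3LYP-D3(BJ)/def2-SVP, in the gas phase; every other level here is a single point on those geometries. What follows is electronic energy at B3LYP-D3(BJ)/def2-SVP in the gas phase, with each barrier counted from the reactant at its lowest located minimum, wherever nothing else is named. The ring closure meets a barrier that comes to 8.9 kcal/mol above the reactant at its lowest located minimum, in electronic energy at B3LYP-D3(BJ)/def2-SVP in the gas phase. The opening single point yields a barrier that comes to 8.6 kcal/mol above the reactant at its lowest located minimum, in electronic energy at M06-2X/6-31G(d)//B3LYP-D3(BJ)/def2-SVP in the gas phase. The same method with another basis set yields a barrier that comes to 9.0 kcal/mol above the reactant at its lowest located minimum, in electronic energy at M06-2X/6-311+G(d,p)//B3LYP-D3(BJ)/def2-SVP in the gas phase. With that basis set kept and the method changed, the calculation returns a barrier that comes to 8.0 kcal/mol above the reactant at its lowest located minimum, in electronic energy at ωB97X-D/6-311+G(d,p)//B3LYP-D3(BJ)/def2-SVP in the gas phase. The remaining single point brings a barrier that comes to 6.3 kcal/mol above the reactant at its lowest located minimum, in electronic energy at ωB97M-V/def2-TZVP//B3LYP-D3(BJ)/def2-SVP in the gas phase.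

Now the reaction energies, from the open chain to the closed ring. The step as a whole has a reaction energy that comes to -19.1 kcal/mol between the reactant and the product, each at its lowest located minimum, in electronic energy at B3LYP-D3(BJ)/def2-SVP in the gas phase. The single points, in the same order, start with a reaction energy that comes to -28.4 kcal/mol between the reactant and the product, each at its lowest located minimum, in electronic energy at M06-2X/6-31G(d)//B3LYP-D3(BJ)/def2-SVP in the gas phase. Then comes a reaction energy that comes to -25.5 kcal/mol between the reactant and the product, each at its lowest located minimum, in electronic energy at M06-2X/6-311+G(d,p)//B3LYP-D3(BJ)/def2-SVP in the gas phase. Next stands a reaction energy that comes to -24.0 kcal/mol between the reactant and the product, each at its lowest located minimum, in electronic energy at ωB97X-D/6-311+G(d,p)//B3LYP-D3(BJ)/def2-SVP in the gas phase. The remaining single point brings a reaction energy that comes to -27.3 kcal/mol between the reactant and the product, each at its lowest located minimum, in electronic energy at ωB97M-V/def2-TZVP//B3LYP-D3(BJ)/def2-SVP in the gas phase.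

How far does each barrier stand from the one at the geometry's own level? Taking the levels in the same order, from B3LYP-D3(BJ)/def2-SVP to M06-2X/6-31G(d)//B3LYP-D3(BJ)/def2-SVP the barrier, counted from the reactant at its lowest located minimum, moves by 0.3 kcal/mol: the two values count as about the same; both barriers are in electronic energy in the gas phase. For the second single point, from B3LYP-D3(BJ)/def2-SVP to M06-2X/6-311+G(d,p)//B3LYP-D3(BJ)/def2-SVP the barrier, counted from the reactant at its lowest located minimum, moves by 0.1 kcal/mol: the two values count as about the same; both barriers are in electronic energy in the gas phase. For the third, from B3LYP-D3(BJ)/def2-SVP to ωB97X-D/6-311+G(d,p)//B3LYP-D3(BJ)/def2-SVP the barrier, counted from the reactant at its lowest located minimum, moves by 0.9 kcal/mol: the two values count as about the same; both barriers are in electronic energy in the gas phase. For the remaining one, from B3LYP-D3(BJ)/def2-SVP to ωB97M-V/def2-TZVP//B3LYP-D3(BJ)/def2-SVP the barrier, counted from the reactant at its lowest located minimum, falls by 2.6 kcal/mol; both barriers are in electronic energy in the gas phase.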